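You start with the drawing, and with what sits on the reacting atoms: `CC(=O)[C@H:4]([O:8][C:2](C)=[O:7])[CH2:9]C(C)C>>C[C:2]([OH:7])=[O:8].CC(=O)/[CH:4]=[CH:9]\C(C)C`. C4 carries a hydrogen, a carbonyl group with its methyl group, and the ester oxygen O8. Its neighbour C9 carries H9, a second hydrogen and an isopropyl group. Over on the ester side, O8 is joined to C2, and C2 holds the carbonyl oxygen O7 and a methyl group. What must change? H9-C9 breaks, C4-O8 breaks, and H9-O7 forms: two bonds break and one forms. C9-C4 rises to a double bond. In the acid on the right, C2-O7 drops to a single bond and O8-C2 rises to a double bond. The step drawn here, read from left to right, is an ester pyrolysis (syn elimination of an acid from a carboxylic or carbonic ester).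

The saddle point and the minima on both sides were optimised at B3LYP-D3(BJ)/def2-SVP. At the saddle point the reacting atoms H9, O7, C2, O8, C4 and C9 form a ring of six atoms. Every other level you meet here is a single point on that set of geometries. Two questions are open. How high is the barrier at each level? And how large is each shift against the geometry's own level?

Begin at that own level. The setting, unless another is named: electronic energy, B3LYP-D3(BJ)/def2-SVP, the gas phase, with a barrier measured from the reactant at its lowest located minimum. Here you have a barrier that comes to 48.0 kcal/mol in electronic energy above the reactant at its lowest located minimum at B3LYP-D3(BJ)/def2-SVP in the gas phase. The step as drawn comes with a reaction energy that comes to 18.2 kcal/mol in electronic energy between the separate, relaxed molecules of the two sides at B3LYP-D3(BJ)/def2-SVP in the gas phase.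

Now keep the geometries and change the basis set. What does B3LYP-D3(BJ)/def2-TZVP give? On those geometries you get a barrier that comes to 48.1 kcal/mol in electronic energy above the reactant at its lowest located minimum at B3LYP-D3(BJ)/def2-TZVP//B3LYP-D3(BJ)/def2-SVP in the gas phase. For the two sides of the step you have a reaction energy that comes to 12.7 kcal/mol in electronic energy between the separate, relaxed molecules of the two sides at B3LYP-D3(BJ)/def2-TZVP//B3LYP-D3(BJ)/def2-SVP in the gas phase. In electronic energy in the gas phase, the change from B3LYP-D3(BJ)/def2-SVP to B3LYP-D3(BJ)/def2-TZVP//B3LYP-D3(BJ)/def2-SVP moves the barrier, counted from the reactant at its lowest located minimum, by 0.1 kcal/mol: the two values count as about the same.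

Next comes B3LYP/6-31G(d). On the same geometries you get a barrier that comes to 51.1 kcal/mol in electronic energy above the reactant at its lowest located minimum at B3LYP/6-31G(d)//B3LYP-D3(BJ)/def2-SVP in the gas phase. Beside it stands a reaction energy that comes to 15.1 kcal/mol in electronic energy between the separate, relaxed molecules of the two sides at B3LYP/6-31G(d)//B3LYP-D3(BJ)/def2-SVP in the gas phase. In electronic energy in the gas phase, the change from B3LYP-D3(BJ)/def2-SVP to B3LYP/6-31G(d)//B3LYP-D3(BJ)/def2-SVP raises the barrier, counted from the reactant at its lowest located minimum, by 3.1 kcal/mol.

Two levels remain. Which barrier belongs to M06-2X/6-311+G(d,p)? The same geometries carry a barrier that comes to 56.6 kcal/mol in electronic energy above the reactant at its lowest located minimum at M06-2X/6-311+G(d,p)//B3LYP-D3(BJ)/def2-SVP in the gas phase. With it goes a reaction energy that comes to 16.9 kcal/mol in electronic energy between the separate, relaxed molecules of the two sides at M06-2X/6-311+G(d,p)//B3LYP-D3(BJ)/def2-SVP in the gas phase. In electronic energy in the gas phase, the change from B3LYP-D3(BJ)/def2-SVP to M06-2X/6-311+G(d,p)//B3LYP-D3(BJ)/def2-SVP raises the barrier, counted from the reactant at its lowest located minimum, by 8.6 kcal/mol.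

And ωB97M-V/def2-TZVP? Here you find a barrier that comes to 54.3 kcal/mol in electronic energy above the reactant at its lowest located minimum at ωB97M-V/def2-TZVP//B3LYP-D3(BJ)/def2-SVP in the gas phase. The two sides of the step stand at a reaction energy that comes to 16.7 kcal/mol in electronic energy between the separate, relaxed molecules of the two sides at ωB97M-V/def2-TZVP//B3LYP-D3(BJ)/def2-SVP in the gas phase. In electronic energy in the gas phase, the change from B3LYP-D3(BJ)/def2-SVP to ωB97M-V/def2-TZVP//B3LYP-D3(BJ)/def2-SVP raises the barrier, counted from the reactant at its lowest located minimum, by 6.3 kcal/mol.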